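How high is the barrier when an iron dihydride passes one of its hydrogens to an aryl ketone? The step joins a butyl aryl ketone and an iron pincer dihydride: `CCCC[C:6](c1ccc2c(c1)CCO2)=[O:1].[FeH2:9]<-1<-2(<-[NH:8](CC[P:4]1(C(C)C)C(C)C)CC[P:7]2(C(C)C)C(C)C)<-[C-]#[O+]>>CCCC[C@H:6](c1ccc2c(c1)CCO2)[O-:1].[FeH+:9]<-1<-2(<-[NH:8](CC[P:7]1(C(C)C)C(C)C)CC[P:4]2(C(C)C)C(C)C)<-[C-]#[O+]`. What happens here is a hydride transfer from iron to a carbonyl carbon, which gives an ion pair. At the start Fe9 bears carbon monoxide and an amine pincer with two diisopropylphosphino arms. Fe9 also carries the hydrides H9a and H9b, and N8 carries H8, while ethylene bridges lead from N8 to P4 and to P7. At the ketone, C6 carries O1, a butyl chain and the benzene ring of a dihydrobenzofuran, whose own oxygen sits in the fused ring. As the drawing has it, C6-H9b forms, and Fe9-H9b breaks. The end drawing gives an alkoxide at O1, a stereocentre at C6 and a cation at Fe9 that keeps H9a, N8 and carbon monoxide. The neural network potential OrbMol v2 produced both geometries and energies. The complex was taken as a singlet throughout.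

The forecaster saw the structures, the type of step, the method and a remark on the start, but no number. The forecaster reasoned that the hydrides, lying opposite each other on the iron, weakened each other's bonds, and that the strongly donating amine and the electron-rich phosphine arms made H9b very hydridic. Carbon monoxide, it judged, withdrew some density yet helped to stabilise the cationic iron left behind, which could keep H9a and take up a weak contact at the vacant site. It rated the ketone a modest acceptor, with the ring oxygen pushing electrons through the arene into the carbonyl, the butyl chain adding bulk and donation, and the loss of conjugation adding a cost on the way to the saddle point. The decisive feature, in its reading, was H8, whose hydrogen bond to O1 would guide the approach and strongly stabilise the developing alkoxide. Charge separation looked expensive for an isolated complex, yet a contact pair held by that hydrogen bond and by electrostatic attraction seemed likely to stay only moderately uphill. It placed the barrier as low to moderate, with the activated hydride and the hydrogen bond helping and the isopropyl groups adding some crowding. It also reasoned that an uphill step pointed to a somewhat late saddle point, with Fe9-H9b clearly stretched and C6-H9b still well above a finished bond.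

The calculation followed the step from start to end. At the start the two molecules lie together as one complex. No bond lengths are given for the start and the end, as too few were checked. The moving hydrogen comes first. At the transition state C6-H9b stands at 1.60 Å, and for C6-H9b at the saddle the guess was 1.58 Å, 0.02 Å too short. Fe9-H9b is 1.68 Å in the transition structure; the guess for Fe9-H9b at the transition state, 1.72 Å, was 0.04 Å too long. The amine side and the carbonyl follow. O1···H8 is 1.71 Å in the transition state, while at the saddle point N8-H8 stands at 1.04 Å. O1-C6 comes to 1.26 Å in the transition structure. The iron shell completes the geometry. Fe9-H9a reads 1.53 Å in the transition state. Fe9-N8 is 2.06 Å in the transition structure, and Fe9-P4 is 2.20 Å at the transition state. At the transition state Fe9-P7 reads 2.21 Å. The far end of the step comes next. At the end H9b still bridges to Fe9, though no bond is drawn. At the end H8 is still on N8 and holds O1, and the two ions lie together as a pair. The energies come last. OrbMol v2 imitates ωB97M-V/def2-TZVPD; a small network trained at that level on similar steps corrected its electronic energies. Electronic energies include no zero-point energy, and a hydrogen moves in this step. Values are gas-phase electronic energy, counted from the starting form. The computation yields a climb of 11.5 kcal/mol to the saddle point. Just one starting arrangement and conformer of the partners was followed. The guess for the barrier, 12.0 kcal/mol, came out 0.5 kcal/mol too high. The step ends 8.0 kcal/mol above its start, and the guess of 7.0 kcal/mol for the end minus the start came out 1.0 kcal/mol too low. That leaves 3.5 kcal/mol for the reverse step. Only this one step of the cycle was computed.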